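What happens when this carbene meets this terminal alkyne, and how do two kinds of calculation differ on its barrier?

Start with the drawing, where the groups at the reacting atoms can be read straight off: `[Cl:9][C:2][Cl:5].COc1ccc(C(C)(C)[C:6]#[CH:8])cc1>>COc1ccc(C(C)(C)[C:6]2=[CH:8][C@@:2]2([Cl:9])[Cl:5])cc1`.

As drawn, from left to right, this step is an addition of a singlet carbene to an alkyne (a cyclopropene forms).

On the left stands the carbene, `[Cl:9][C:2][Cl:5]`. Its carbon, C2, carries two chlorine atoms, Cl5 and Cl9, and nothing else: it has no hydrogen and no third substituent. Beside it stands the alkyne, `[CH:8]#[C:6]C(C)(C)c1ccc(OC)cc1`, whose triple bond joins C6 and C8. The two ends of that triple bond carry different groups. C8 is the terminal carbon and bears one hydrogen. C6 bears a quaternary carbon, and that carbon carries two methyl groups and a benzene ring. On the ring, a methoxy group stands para to the quaternary carbon. The reacting atoms are three: C2, C6 and C8. The methyl groups, the benzene ring and the methoxy group stay as they are drawn on both sides of the arrow.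

Now the bonds. C2-C8 is a new bond, and C2-C6 is a new bond. Both belong to this one step, and both end at C2. C6-C8 drops from a triple to a double bond.

The product, `COc1ccc(C(C)(C)[C:6]2=[CH:8][C:2]2([Cl:9])[Cl:5])cc1`, holds a new three-membered ring with a double bond inside it. In that ring C2 bears both chlorine atoms, C6 bears the quaternary carbon, and C8 bears its hydrogen.

Electronic energies in the gas phase, barriers from the complex of the two partners; both levels on geometries from B3LYP-D3(BJ)/def2-SVP. The barriers here count from the complex to which the two molecules first bind: at B3LYP-D3(BJ)/def2-SVP it lies 6.9 kcal/mol below them, and from them the barrier would read -3.4 kcal/mol, a negative number. Keep basis-set superposition in mind: with a double-zeta basis, partners that sit close use each other's basis functions, so the complex and the saddle point both come out a few kcal/mol too low relative to the separated molecules. +3.3 kcal/mol: by so much this step's barrier moves from B3LYP-D3(BJ)/def2-SVP, 3.5 kcal/mol, to ωB97M-V/def2-TZVP, 6.8 kcal/mol. That move has a median of +3.5 kcal/mol in its class (111 steps computed alike) and runs from +2.4 kcal/mol to +5.5 kcal/mol in eight of ten: this step lies inside that span. A next step of this class computed alike: its barrier at B3LYP-D3(BJ)/def2-SVP plus the class's median, give or take 2.0 kcal/mol, is what to expect at ωB97M-V/def2-TZVP: it held in eight of ten or more of these steps. On this step itself 3.5 kcal/mol with the median added gives 7.0 kcal/mol, 0.2 kcal/mol from the 6.8 kcal/mol at ωB97M-V/def2-TZVP: within that allowance; without the median added the miss is 3.3 kcal/mol; this step is itself among the 111 steps counted.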